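I look at the drawing: `c1ccc([C:3](CSC2C(C=C(C(=O)C=2)NC[C@H](O)C)=O)=[CH2:5])cc1.C[CH:1]C>>C1(NC[C@@H](C)O)C(=O)C=C(SC[C:3](c2ccccc2)[CH2:5][CH:1](C)C)C(=O)C=1`. C3 carries a phenyl ring and a methylene group bonded to sulfur. C5 is the terminal methylene, with two hydrogens on it. C1 is the radical carbon, with two methyl groups on it. The sulfur sits on a ring with two carbonyl groups, and that ring also bears a nitrogen side chain with a hydroxyl group. I set that side chain aside.

As drawn, the step is an attack of a carbon radical on the methylene carbon of a vinyl arene.

Now the bonds. One bond forms: C5-C1. C5-C3 turns into a single bond. No bond breaks. In the product, C3 is the radical carbon, bonded to the phenyl ring. So I have two questions about geometry and two about energy.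

What does C5-C3 look like in the reactant? It shows C5-C3 measuring 1.33 Å at the path's reactant end. How far apart are C5 and C1 in the transition state, and what has C5-C3 become there? The transition state has C5-C1 measuring 2.33 Å in the transition state alongside C5-C3 at 1.35 Å at the transition state. And in the product? There I find C5-C1 at 1.54 Å in the path's last minimum with C5-C3 at 1.49 Å at the path's product end.

Now the energies: values are gas-phase free energy (low modes treated after Grimme, 298 K, 1 atm), counted from the two partners' complex. The structures and energies were produced by the neural network potential OrbMol v2. What is the barrier? The computation shows a barrier of 7.9 kcal/mol. Where does the step finish? I land on a -24.9 kcal/mol reaction energy, between the minima at either end. The start is one located arrangement of the partners, in one conformer, which need not be the lowest. The potential was built to copy ωB97M-V with def2-TZVPD.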